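`N[C:4](O)=[O:1].C=[C:6]=[C:5](C)C`

What sits on the reacting atoms? In this reaction C4 carries an amino group and a hydroxyl group beside its double bond to O1, and C5 carries two methyl groups: `N[C:4](O)=[O:1].C=[C:6]=[C:5](C)C>>C=[C:6]1[C:4](N)(O)[O:1][C:5]1(C)C`. A carbon-carbon bond forms, a carbon-oxygen bond forms, a carbon-carbon double bond becomes a single bond and a carbon-oxygen double bond becomes a single bond: this pattern the step shares with the other members of its class, steps that start from two molecules, all from a public data set, all recomputed alike. For the class it counts which bonds change and which of them share an atom, nothing else in the molecules; no member has more than 10 non-hydrogen atoms.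

Now put names to the drawing. The molecule on the left is carbamic acid, with C4 as its carbonyl carbon and O1 as its carbonyl oxygen. The one on the right is an allene with both methyl groups on one end: C6 is its central carbon, double-bonded to C5 on one side and to a methylene end on the other. Which atoms meet? You pair them crosswise. C6-C4 forms between the central allene carbon and the carbonyl carbon, and C5-O1 forms between the methyl-bearing carbon and the carbonyl oxygen. C5-C6 drops to a single bond, and C4-O1 drops to a single bond. What is new in the product? A four-membered ring of three carbons and one oxygen, an oxetane. In it C4 bears the amino and hydroxyl groups, C5 bears the two methyl groups, and C6 bears the methylene end as an exocyclic double bond.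

Barriers from the separated molecules, in electronic energy, in the gas phase, on geometries optimised at B3LYP-D3(BJ)/def2-SVP. 60.5 kcal/mol at M06-2X/def2-TZVP, 57.1 kcal/mol at ωB97M-V/def2-TZVP: this step's barrier moves by -3.4 kcal/mol between the two. In its class, 193 steps computed alike, the same change comes to -1.5 kcal/mol in the median and to between -2.3 kcal/mol and -0.9 kcal/mol in eight of ten: this step lies under the lower end of that span. What carries over to a next step computed alike is the barrier at M06-2X/def2-TZVP plus the class's median, with an allowance of 0.8 kcal/mol, as an estimate of the barrier at ωB97M-V/def2-TZVP: in the class itself that held for eight of ten or more of the steps. Left as it stands, this step's 60.5 kcal/mol at M06-2X/def2-TZVP lies 3.4 kcal/mol from its barrier at ωB97M-V/def2-TZVP; the sum with the median, 59.0 kcal/mol, is 1.9 kcal/mol off, outside the allowance. This step is itself among the 193 steps counted.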